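The reactant `C[C:2]1(C)[C:8](=O)[CH:3]=[C:4]1OC(F)(F)F` is a four-membered ring of carbon atoms. C2 bears two methyl groups and carries no hydrogen. Next to it stands C8, the carbonyl carbon, with its oxygen double-bonded outside the ring. C8 is joined in turn to C3, which carries the one hydrogen on the ring. C3 is double-bonded to C4, and C4 is bonded back to C2. The remaining substituent sits on C4: an oxygen that links the ring to a trifluoromethyl group. So C2, with its two methyl groups, has the carbonyl carbon on one side and the oxygen-bearing carbon on the other.

Drawn with labels, the step is `C[C:2]1(C)[C:8](=O)[CH:3]=[C:4]1OC(F)(F)F>>C[C:2](C)=[C:4](OC(F)(F)F)[CH:3]=[C:8]=O`.

The step drawn here, read from left to right, is an electrocyclic ring opening of a cyclobutenone to a vinylketene.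

Which bonds differ between the two sides of this drawing? One bond is lost outright: C8-C2 breaks, and the ring is open. C8-C3 rises to a double bond. C4-C2 rises to a double bond. C3-C4 drops to a single bond. The four carbons now form an open chain that runs C2, C4, C3, C8. In the product, C8 has double bonds to C3 and to its oxygen. Each substituent stays on its carbon: the two methyl groups on C2, the hydrogen on C3 and the oxygen with its trifluoromethyl group on C4.

In how many stages does the path run? The path runs in one stage.

To follow the path in numbers, two conventions are needed. The level is B3LYP-D3(BJ)/def2-SVP in the gas phase and the energies are given in electronic energy, unless something else is named; a barrier is counted from the minimum at the reactant end of the path. Bond orders are Wiberg bond orders in the IAO basis.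

What do the energy and the breaking bond look like near the start of the stretch? The bond to look at is C8-C2, the one bond that breaks. At 2% of the stretch of the path in which the bonds change the electronic energy at B3LYP-D3(BJ)/def2-SVP in the gas phase is 11.8 kcal/mol above the minimum at the reactant end of the path, with C8-C2 at 1.65 Å (bond order 0.83).

At which place on the stretch does this bond pass the midpoint of its change? C8-C2 reaches half of its change at 43% of the stretch of the path in which the bonds change.

Where is the transition state? The transition state lies at 49% of that stretch. Judged by how far the bond changes have come, the transition state is central.

How high is it? The climb to the transition state comes out as a barrier in electronic energy above the minimum at the reactant end of the path at B3LYP-D3(BJ)/def2-SVP in the gas phase that comes to 24.7 kcal/mol, and beside it stands a barrier in electronic energy above the minimum at the reactant end of the path at ωB97M-V/def2-TZVP//B3LYP-D3(BJ)/def2-SVP in the gas phase that comes to 28.7 kcal/mol.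

Beyond the transition state, how much remains of the bond between C8 and C2, and where is the energy now? At 75% of the stretch of the path in which the bonds change the electronic energy at B3LYP-D3(BJ)/def2-SVP in the gas phase is 20.0 kcal/mol above the minimum at the reactant end of the path, with C8-C2 at 2.40 Å (bond order 0.16).

The point at 75% of that stretch is not the path's end: its energy stands 21.2 kcal/mol above the minimum at the product end of the path. The calculation gives a -1.2 kcal/mol reaction energy in electronic energy between the minima at the two ends of the path at B3LYP-D3(BJ)/def2-SVP in the gas phase.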